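`C=C/[CH:7]=[CH:4]\[CH:2]=[CH:9]/[CH2:6]c1ccc(F)cc1>>C=C[CH2:7]/[CH:4]=[CH:2]\[CH:9]=[CH:6]\c1ccc(F)cc1`

`C=C/[CH:7]=[CH:4]\[CH:2]=[CH:9]/[CH2:6]c1ncco1>>C=C[CH2:7]/[CH:4]=[CH:2]\[CH:9]=[CH:6]\c1ncco1`

Read from left to right, both reactions drawn here are of one class: each is a [1,5]-sigmatropic hydrogen shift.

The single change between the two structures is the group on C6: the 4-fluorophenyl member carries a 4-fluorophenyl group there, the oxazol-2-yl member an oxazol-2-yl group. The 4-fluorophenyl group is a six-membered benzene ring with fluorine para to its point of attachment. The oxazol-2-yl group is a five-membered ring with one oxygen and one nitrogen, attached through the carbon between them. The rest of each reactant is an open chain of seven carbon atoms, a conjugated triene: a vinyl group, then C7, C4, C2, C9 and the saturated methylene carbon C6. In both members the H6-C7 bond forms and the H6-C6 bond breaks. C4-C7 and C2-C9 each drop to a single bond, while C2-C4 and C6-C9 each rise to a double bond. The changed group sits directly on C6, an atom that loses its bond to H6 and keeps its bond to the ring. Each product has C7 as a saturated carbon bearing the vinyl group, and C2-C4 and C6-C9 as conjugated double bonds, with the ring attached at C6.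

No structure is optimised anew for the other kind of energy: geometries and harmonic frequencies are those of B3LYP-D3(BJ)/def2-SVP; no lower barrier is named where the two lie within 1.0 kcal/mol; for either member a barrier is the height above the reactant at its lowest located minimum; the barriers are told at B3LYP-D3(BJ)/def2-SVP, in the gas phase, all of them; for the free energies every molecule counts as an ideal gas at 1 atm and 298.15 K.

In electronic energy the calculation gives 35.9 kcal/mol for the 4-fluorophenyl member and 35.3 kcal/mol for the oxazol-2-yl member, a gap of 0.6 kcal/mol: too close to call.

For the 4-fluorophenyl member the barrier in free energy is 34.6 kcal/mol, for the oxazol-2-yl member it is 33.4 kcal/mol: the oxazol-2-yl member has the lower one, by 1.2 kcal/mol.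

With the change of the kind of energy the 4-fluorophenyl member's barrier moves by -1.3 kcal/mol and the oxazol-2-yl member's by -1.9 kcal/mol: the gap (the oxazol-2-yl member's barrier less the 4-fluorophenyl member's) goes from -0.6 kcal/mol to -1.2 kcal/mol and so moves by 0.6 kcal/mol.

Taking the counted pairs of the class together, 146 pairs of 105 reactions, a single barrier moves by a median of 1.7 kcal/mol, the gap of a pair by a median of 0.3 kcal/mol, signs left aside; eight of ten gaps keep within 0.8 kcal/mol; the order that is called in electronic energy, in 58 pairs, stands in free energy in 53, is turned round in none and is too close to call in 5; this pair is among those counted.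

Turning to a further pair of the class, the gap in free energy is usually found within 0.8 kcal/mol of the gap in electronic energy; a single barrier is another matter: its median move, 1.7 kcal/mol, is at least twice the gap's, 0.3 kcal/mol; how true the harmonic treatment is lies outside these numbers.

The gap of this pair moves by 0.6 kcal/mol, which lies within the 0.8 kcal/mol of eight in ten; too close to call in electronic energy, the pair's order is called in free energy: the oxazol-2-yl member has the lower barrier.

How often such an estimate holds was counted on some computed cases of the class; for further cases it may hold less often.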